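The forecaster thought at once of the four-membered lactone ring. The step as drawn is `CC[C@:1]1(c2ccccn2)[CH2:9][C:5](=O)[O:4]1>>CC[C:1](c1ccccn1)=[O:4].O=[C:5]=[CH2:9]`. Read from the left, the ring holds four atoms: C1, C9, C5 and O4. Besides its two ring bonds, C1 carries an ethyl group and a pyridyl ring, and C5 carries a carbonyl oxygen outside the ring. On the right stand two molecules: a ketone in which C1 keeps the ethyl group and the pyridyl ring, and ketene, built from C5 and C9. As drawn, from left to right, this step is a [2+2] cycloreversion of a beta-lactone to a ketene and a carbonyl compound. Two ring bonds break, C9-C1 and O4-C5. C9-C5 rises to a double bond, and so does C1-O4.

The forecaster pictured the two ring bonds coming apart in one concerted but uneven event. It reasoned that the substituents on C1 should matter most. The forecaster argued that the fragmentation would carry considerable charge separation. As C9-C1 lengthened, C1 should take on cationic character. The aryl ring and the developing carbonyl were thought to stabilise that character. The C5-C9 fragment should meanwhile acquire enolate-like character with O4 still attached to C5. The forecaster thought the electron-poor pyridyl ring would give limited stabilisation, and the ethyl group should help only slightly. From this the forecaster inferred that C9-C1 should be much further broken at the transition state than O4-C5. O4-C5 should be only modestly stretched. The forecaster reasoned that a strong carbon-carbon bond and a carbon-oxygen bond would have to break at once. The gain from opening the four-membered ring should be limited, and the barrier should reflect both costs. It concluded that one bond far along and another only beginning would place the transition state roughly midway between reactant and products. The forecaster judged that transition state central.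

Geometry is the place to begin. The optimised path starts with C9-C1 measuring 1.55 Å at the reactant end of the path, and its saddle point has C9-C1 measuring 2.43 Å at the transition state. On this distance, the forecast of 2.20 Å for C9-C1 was 0.23 Å too short. For the other breaking ring bond, the path starts with O4-C5 measuring 1.37 Å at the reactant end of the path, and the saddle point has O4-C5 measuring 1.61 Å at the transition state. The forecast of 1.75 Å for O4-C5 was 0.14 Å too long, which counts as a hit.

Distances alone leave open how far each bond has changed, and that question needs a common measure. Here charges are IAO charges and bond orders are Wiberg bond orders in the IAO basis, at B3LYP-D3(BJ)/def2-SVP. The saddle point carries a C9-C1 bond order of 0.28 at the transition state beside an O4-C5 bond order of 0.62. The two bonds headed for double-bond character show a C9-C5 bond order of 1.38 and a C1-O4 bond order of 1.28. Expressed as progress, C9-C1 has covered 71% of the way to its product bond order, and O4-C5 has covered 41% of the way to its product bond order. On average the two breaking bonds stand at 56% of their change in bond order. On the look of the saddle point as a whole, the blind forecast that the transition state would be central holds: this is a central transition state.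

The energy of the fragmentation remains, and the level is M06-2X/def2-TZVP//B3LYP-D3(BJ)/def2-SVP in the gas phase and the energies are given in free energy (harmonic, 1 M), unless something else is named; a barrier is counted from the reactant at its lowest located minimum. The step as a whole carries an 11.1 kcal/mol reaction energy in free energy (harmonic, 1 M) between the separate, relaxed molecules of the two sides at M06-2X/def2-TZVP//B3LYP-D3(BJ)/def2-SVP in the gas phase. Two continuum treatments of the surroundings come next. Going from the gas phase to the SMD (solvation model based on density) continuum model of acetonitrile at B3LYP-D3(BJ)/def2-SVP, in electronic energy, moves the barrier, counted from the reactant at its lowest located minimum, by 0.6 kcal/mol, which counts as about the same. Going from the gas phase to the SMD (solvation model based on density) continuum model of toluene at B3LYP-D3(BJ)/def2-SVP, in electronic energy, moves the barrier, counted from the reactant at its lowest located minimum, by 0.5 kcal/mol, which counts as about the same. For the height of the saddle point itself, keeping the structures of the saddle point and of the minima on both sides as B3LYP-D3(BJ)/def2-SVP gave them, the barrier in free energy (harmonic, 1 M) above the reactant at its lowest located minimum in the gas phase is 45.4 kcal/mol at B3LYP-D3(BJ)/def2-SVP, 45.9 kcal/mol at B3LYP/6-31G(d), 52.7 kcal/mol at ωB97M-V/def2-TZVP, 53.7 kcal/mol at ωB97X-D/6-311+G(d,p) and 51.3 kcal/mol at M06-2X/def2-TZVP. The blind forecast of 45.0 kcal/mol for the barrier in free energy (harmonic, 1 M) above the reactant at its lowest located minimum at M06-2X/def2-TZVP//B3LYP-D3(BJ)/def2-SVP in the gas phase was 6.3 kcal/mol too low.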